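The isobutyl member: `CC(C)C[C:8]1=[C:10](F)[C:3](=[O:7])[C:2](=[O:1])[O:5]1>>CC(C)C[C:8]([C:10](F)=[C:3]=[O:7])=[O:5].[C-:2]#[O+:1]`. The 4-fluorophenyl member: `Fc1ccc([C:8]2=[C:10](F)[C:3](=[O:7])[C:2](=[O:1])[O:5]2)cc1>>[O+:1]#[C-:2].Fc1ccc([C:8](=[O:5])[C:10](F)=[C:3]=[O:7])cc1`.

One class holds both reactions shown: taken from left to right as drawn, either one is a loss of carbon monoxide from a furan-2,3-dione to an alpha-oxoketene.

Same in both: the left-hand side is one molecule, a five-membered ring of O5, C2, C3, C10 and C8, with O1 on C2 and O7 on C3 as carbonyl oxygens and a fluorine on C10. The right-hand side is two molecules. One is carbon monoxide, made of C2 and O1. The other is an open chain: C8 carries O5 as its ketone oxygen, and C10, with its fluorine, links C8 to the ketene carbon C3, which carries O7. Two bonds break, O5-C2 and C2-C3, and the ring is gone with them. No pair of atoms unbonded on the left-hand side is bonded on the right-hand side. O5-C8 rises to a double bond, and so does C3-C10. C10-C8 drops to a single bond. C2-O1 rises to a triple bond, drawn with a formal minus on C2 and a formal plus on O1.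

The one changed group is the one on C8. In the isobutyl member it is isobutyl, joined through its methylene carbon. In the 4-fluorophenyl member it is 4-fluorophenyl, joined through the benzene ring carbon opposite that ring's fluorine. On both sides the group stands directly on C8, an atom whose bonds change. On the left-hand side, C8 is a ring atom next to O5 and C10. On the right-hand side, it is the ketone carbon between O5 and C10.

The four reaction energies are electronic energies, computed for the gas phase; the same structures, those optimised at B3LYP-D3(BJ)/def2-SVP, are used at both levels; reaction energies are ranked with their signs, the more negative being the lower, and not ranked at 1.0 kcal/mol or less apart; for both members the reaction energy is taken between the separate, relaxed molecules of the two sides, right-hand side less left-hand side.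

Taken at M06-2X/def2-TZVP, the reaction energy is 22.6 kcal/mol in the isobutyl member's case and 24.8 kcal/mol in the 4-fluorophenyl member's: the isobutyl member is lower in reaction energy by 2.2 kcal/mol.

For the reaction energy at ωB97M-V/def2-TZVP the calculation returns 22.0 kcal/mol for the isobutyl member and 23.2 kcal/mol for the 4-fluorophenyl member, so that the isobutyl member lies 1.2 kcal/mol lower.

On paper, the 4-fluorophenyl member's reaction forwards and the isobutyl member's backwards add up to an exchange, whose energy is the 4-fluorophenyl member's reaction energy less the isobutyl member's.

Putting ωB97M-V/def2-TZVP in place of M06-2X/def2-TZVP shifts the isobutyl member's reaction energy by -0.6 kcal/mol and the 4-fluorophenyl member's by -1.6 kcal/mol; the difference between the two changes by 1.0 kcal/mol, from +2.2 kcal/mol to +1.2 kcal/mol.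

For this class the count runs over 391 pairs, which draw on 284 reactions: a reaction energy shifts by 0.7 kcal/mol in the median, a difference by 0.2 kcal/mol (sizes only); eight in ten differences change by 0.8 kcal/mol at most; a lower member can be named at M06-2X/def2-TZVP in 229 pairs: at ωB97M-V/def2-TZVP the same member is lower in 212, the other in none, and the call is too close in 17; this pair was itself counted for the class.

For a pair of the class that was not counted, take the difference as it stands at M06-2X/def2-TZVP and use that value at ωB97M-V/def2-TZVP: eight pairs out of ten stay within 0.8 kcal/mol; in 212 of the 229 ranked pairs the lower member stays the same; for a single reaction energy the median shift is 0.7 kcal/mol: at least twice a difference's 0.2 kcal/mol; the 0.8 kcal/mol reflects how the differences scatter, not how accurate either level is.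

In this pair the difference changes by 1.0 kcal/mol, outside the rule's 0.8 kcal/mol; at M06-2X/def2-TZVP as at ωB97M-V/def2-TZVP, the lower reaction energy belongs to the isobutyl member.

How often such an estimate holds was counted on some computed cases of the class; for further cases it may hold less often.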